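`O=C/[CH:8]=[CH:7]\[CH2:2][O:3][C:5]#[N:9]`

A cyano group sits on O3, and O3 sits on the methylene carbon C2. C7 links C2 to C8 through the C7-C8 double bond, and C8 carries a formyl group. The reaction as drawn is `O=C/[CH:8]=[CH:7]\[CH2:2][O:3][C:5]#[N:9]>>O=C[C@H:8]([N:9]=[C:5]=[O:3])[CH:7]=[CH2:2]`.

As drawn, from left to right, this step is a [3,3]-sigmatropic rearrangement of an allylic cyanate or thiocyanate to an isocyanate or isothiocyanate.

Which bonds have to change? N9-C8 forms and O3-C2 breaks, while C2-C7 and O3-C5 rise to double bonds, C5-N9 drops to a double bond and C7-C8 drops to a single bond. At the transition state the reacting atoms form a ring of six atoms. That transition state is s-cis: the carbonyl oxygen of the formyl group lies on the same side of its bond to C8 as the C7-C8 double bond.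

What might one guess from these structures? The forecaster reasoned that the formyl group should pull electron density out of the alkene and assist the approach of N9. It expected this group to lower the barrier slightly. The forecaster thought that the isocyanate should be much more stable than the cyanate. It expected part of that gain to be given back, because the conjugation of the formyl group with the alkene would be lost in the product.

How high is the barrier? What follows is electronic energy at ωB97M-V/def2-TZVP on geometries from B3LYP-D3(BJ)/def2-SVP in the gas phase, with each barrier counted from the reactant at its lowest located minimum, wherever nothing else is named. The calculation gives a barrier of 21.0 kcal/mol in electronic energy above the reactant at its lowest located minimum at ωB97M-V/def2-TZVP//B3LYP-D3(BJ)/def2-SVP in the gas phase. The blind forecast of 21.0 kcal/mol for the barrier in electronic energy above the reactant at its lowest located minimum at ωB97M-V/def2-TZVP//B3LYP-D3(BJ)/def2-SVP in the gas phase proved exactly right, which counts as a hit.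

What does each kind of energy make of this barrier? Zero-point energy comes first, with a barrier of 20.1 kcal/mol in electronic energy with zero-point energy above the reactant at its lowest located minimum at ωB97M-V/def2-TZVP//B3LYP-D3(BJ)/def2-SVP in the gas phase. Enthalpy brings a barrier of 19.6 kcal/mol in enthalpy above the reactant at its lowest located minimum at ωB97M-V/def2-TZVP//B3LYP-D3(BJ)/def2-SVP in the gas phase. The free energy of activation is the difference in free energy between the saddle point and the reactant, the quantity that enters the rate of the step. The harmonic treatment yields a barrier of 21.6 kcal/mol in free energy (harmonic, 1 atm) above the reactant at its lowest located minimum at ωB97M-V/def2-TZVP//B3LYP-D3(BJ)/def2-SVP in the gas phase. With low modes treated after Grimme, the saddle point has a barrier of 20.9 kcal/mol in free energy (low modes after Grimme, 1 atm) above the reactant at its lowest located minimum at ωB97M-V/def2-TZVP//B3LYP-D3(BJ)/def2-SVP in the gas phase. The other standard state brings a barrier of 21.6 kcal/mol in free energy (harmonic, 1 M) above the reactant at its lowest located minimum at ωB97M-V/def2-TZVP//B3LYP-D3(BJ)/def2-SVP in the gas phase. The Grimme treatment there has a barrier of 20.9 kcal/mol in free energy (low modes after Grimme, 1 M) above the reactant at its lowest located minimum at ωB97M-V/def2-TZVP//B3LYP-D3(BJ)/def2-SVP in the gas phase.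

What do other levels make of the same geometries? The barrier in electronic energy above the reactant at its lowest located minimum in the gas phase, always with the saddle point and the minima on both sides as optimised at B3LYP-D3(BJ)/def2-SVP, comes to 16.4 kcal/mol at B3LYP-D3(BJ)/def2-SVP, 18.0 kcal/mol at B3LYP/6-31G(d), 14.6 kcal/mol at B3LYP-D3(BJ)/def2-TZVP and 21.0 kcal/mol at ωB97M-V/def2-TZVP. Two shifts stand beside these values: set against B3LYP-D3(BJ)/def2-SVP, B3LYP/6-31G(d)//B3LYP-D3(BJ)/def2-SVP raises the barrier, counted from the reactant at its lowest located minimum, by 1.6 kcal/mol; both barriers are in electronic energy in the gas phase. The second one is this: set against B3LYP-D3(BJ)/def2-SVP, B3LYP-D3(BJ)/def2-TZVP//B3LYP-D3(BJ)/def2-SVP lowers the barrier, counted from the reactant at its lowest located minimum, by 1.8 kcal/mol; both barriers are in electronic energy in the gas phase.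

What does a surrounding medium do? At B3LYP-D3(BJ)/def2-SVP, in electronic energy, a conductor-like polarizable continuum model of acetonitrile in place of the gas phase moves the barrier, counted from the reactant at its lowest located minimum, by 0.4 kcal/mol: the two values count as about the same. At B3LYP-D3(BJ)/def2-SVP, in electronic energy, the SMD (solvation model based on density) continuum model of acetonitrile in place of the gas phase moves the barrier, counted from the reactant at its lowest located minimum, by 0.2 kcal/mol: the two values count as about the same. At B3LYP-D3(BJ)/def2-SVP, in electronic energy, a conductor-like polarizable continuum model of toluene in place of the gas phase moves the barrier, counted from the reactant at its lowest located minimum, by 0.3 kcal/mol: the two values count as about the same. At B3LYP-D3(BJ)/def2-SVP, in electronic energy, the SMD (solvation model based on density) continuum model of toluene in place of the gas phase moves the barrier, counted from the reactant at its lowest located minimum, by 0.3 kcal/mol: the two values count as about the same.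

Where does the step lead? The path ends with a reaction energy of -24.6 kcal/mol in electronic energy between the minima at the two ends of the path at ωB97M-V/def2-TZVP//B3LYP-D3(BJ)/def2-SVP in the gas phase. The geometry's own level has a reaction energy of -26.3 kcal/mol in electronic energy between the minima at the two ends of the path at B3LYP-D3(BJ)/def2-SVP in the gas phase. The step shows a reaction energy of -26.3 kcal/mol in electronic energy between the reactant and the product, each at its lowest located minimum at ωB97M-V/def2-TZVP//B3LYP-D3(BJ)/def2-SVP in the gas phase. The blind forecast of -22.0 kcal/mol for the reaction energy in electronic energy between the reactant and the product, each at its lowest located minimum at ωB97M-V/def2-TZVP//B3LYP-D3(BJ)/def2-SVP in the gas phase proved 4.3 kcal/mol too high.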